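In `Cl[C:7]1=[CH:5][CH:1]=[CH:3]C1` a five-membered ring holds two conjugated double bonds; the end carbon C7 bears a chlorine, the other end carbon C3 a hydrogen. In `O=C[C:9](Cl)=[CH2:2]` the double bond C2-C9 joins a methylene end, C2, to a carbon C9 that carries both a chlorine and the aldehyde group. In the product `O=C[C@@:9]1(Cl)[C@H:3]2C[C@:7](Cl)([CH:5]=[CH:1]2)[CH2:2]1` the bonds C7-C2 and C3-C9 are new bonds. C7-C5 and C1-C3 each drop to a single bond, C2-C9 drops to a single bond as well, and C5-C1 rises to a double bond. The reacting atoms form a ring of six atoms at the transition state, whose shape is exo, with the aldehyde carbonyl group s-cis to the C2-C9 double bond.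

The forecaster reasoned that the aldehyde group activates the alkene through conjugation, and it reasoned that the chlorine beside it helps somewhat further. The chlorine on C7 was expected to deactivate the ring partner mildly. From this the forecaster expected a barrier typical of a moderately activated cycloaddition. For the reaction energy the forecaster reasoned that two pi bonds are traded for two sigma bonds in a bicyclic frame, so that the step should release energy strongly.

An energy needs its convention: the level is ωB97M-V/def2-TZVP//B3LYP-D3(BJ)/def2-SVP in the gas phase and the energies are given in electronic energy, unless something else is named; a barrier is counted from the separated molecules. The saddle point then stands at a barrier of 11.5 kcal/mol in electronic energy above the separated molecules at ωB97M-V/def2-TZVP//B3LYP-D3(BJ)/def2-SVP in the gas phase. The blind forecast of 18.0 kcal/mol for the barrier in electronic energy above the separated molecules at ωB97M-V/def2-TZVP//B3LYP-D3(BJ)/def2-SVP in the gas phase lies 6.5 kcal/mol over the calculated value. On the balance between the two sides, the blind forecast of -30.0 kcal/mol for the reaction energy in electronic energy between the separate, relaxed molecules of the two sides at ωB97M-V/def2-TZVP//B3LYP-D3(BJ)/def2-SVP in the gas phase lies 2.6 kcal/mol over the calculated value.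

The same saddle point carries further numbers, one for each kind of energy. As to vibrations, going from electronic energy to electronic energy with zero-point energy at B3LYP-D3(BJ)/def2-SVP in the gas phase raises the barrier, counted from the separated molecules, by 1.7 kcal/mol. With thermal terms the calculation gives a barrier of 12.5 kcal/mol in enthalpy above the separated molecules at ωB97M-V/def2-TZVP//B3LYP-D3(BJ)/def2-SVP in the gas phase. The next kind yields a barrier of 26.8 kcal/mol in free energy (harmonic, 1 atm) above the separated molecules at ωB97M-V/def2-TZVP//B3LYP-D3(BJ)/def2-SVP in the gas phase. Changing the treatment of the low modes leads to a barrier of 27.1 kcal/mol in free energy (low modes after Grimme, 1 atm) above the separated molecules at ωB97M-V/def2-TZVP//B3LYP-D3(BJ)/def2-SVP in the gas phase. The standard state of a free energy for dissolved species is a fixed concentration of each species, in place of the fixed pressure used for a gas. Referred to that state, the climb comes out as a barrier of 25.2 kcal/mol in free energy (low modes after Grimme, 1 M) above the separated molecules at ωB97M-V/def2-TZVP//B3LYP-D3(BJ)/def2-SVP in the gas phase.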